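In `C=C[S:5]CC.C[C:9](=[O:6])[O:3][OH:1]>>C=C[S@:5](CC)=[O:1].C[C:9]([OH:6])=[O:3]`, S5-O1 and H1-O6 have to form. O1-H1 and O1-O3 have to break. As drawn, from left to right, this step is an oxidation of a sulfide or thiophene at sulfur by a peracid.

The sulfide `C=C[S:5]CC` is ethyl vinyl sulfide. Its sulfur, S5, carries two carbon groups, a vinyl group on one side and an ethyl group on the other, and has no oxygen on it. Neither group appears among the bonds that change, and the carbon-carbon double bond of the vinyl group is drawn on both sides of the arrow. The oxidant `C[C:9](=[O:6])[O:3][OH:1]` is peracetic acid. Its chain runs from a methyl group to C9, which holds O6 by a double bond and O3 by a single bond. O3 is bonded to O1, and O1, at the end of the chain, bears H1.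

S5-O1 forms, and on the oxidant O1-O3 breaks, which takes O1 away from the acid part. O1-H1 breaks as well, and H1 stays with the acid part: H1-O6 forms on the oxygen drawn as the carbonyl oxygen of the peracid. In the same step C9-O6 drops to a single bond and O3-C9 rises to a double bond.

What is new in `C=C[S@@:5](=[O:1])CC` is the sulfur-oxygen bond: S5 now bears O1 beside its vinyl and ethyl groups, and the sulfur is drawn with one definite configuration. The other product, `C[C:9](=[O:3])[OH:6]`, is acetic acid, with O3 as its carbonyl oxygen and O6 bearing the former H1.

On geometries from B3LYP-D3(BJ)/def2-SVP throughout: electronic energies in the gas phase, with barriers from the separated molecules. This step's barrier reads 6.8 kcal/mol at B3LYP-D3(BJ)/def2-SVP and 16.6 kcal/mol at ωB97M-V/def2-TZVP, a move by +9.8 kcal/mol. The class's own record, 56 steps computed alike: a median move of +10.6 kcal/mol, eight of ten from +9.7 kcal/mol to +12.2 kcal/mol: this step lies inside that span. In eight of ten or more of these steps the class's median, added to the barrier at B3LYP-D3(BJ)/def2-SVP, gave the barrier at ωB97M-V/def2-TZVP to within 1.6 kcal/mol: on a next step of the class computed alike allow for that much. Tried on this step: 17.4 kcal/mol expected, 16.6 kcal/mol found at ωB97M-V/def2-TZVP: off by 0.8 kcal/mol, inside the allowance.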